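Bonds to make, bonds to break: that is your question for `C/[N:4]=[C:3](\C)[CH-:6][N+:2]#[C:8]C1CC1>>C[n:4]1[c:3](C)[cH:6][n:2][c:8]1C1CC1`, and you answer it with the atom labels. As drawn, from left to right, this step is a ring closure of a C-imidoyl nitrile ylide to an imidazole.

What do you have on the left? One open-chain molecule, with no ring but the cyclopropyl group. Its chain runs from N4 through C3 and C6 to N2 and on to C8. C6 bears the formal negative charge and N2 the formal positive one, so the molecule is neutral overall. C8-N2 is drawn as a triple bond, C3-N4 as a double bond and C6-C3 as a single bond.

What do you have on the right? Again one molecule, a five-membered ring holding two nitrogens and no formal charge.

Which bond is new? C8-N4 forms, and it closes the ring. Does any bond break outright? None does: each pair of atoms joined on the left is joined on the right too. Write the ring with single and double bonds in turn, and you can read off the rest: C3-N4 drops to a single bond, C6-C3 rises to a double bond, and C8-N2 drops to a double bond.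

What sits at the two ends of the new bond? C8 carries the cyclopropyl group, and N4 carries a methyl group.

Geometries, harmonic frequencies and energies are all computed at B3LYP-D3(BJ)/def2-SVP in the gas phase; the two reaction energies told here are taken between the reactant and the product, each at its lowest located minimum, as the product side's energy less the reactant side's; the class is one in which one molecule becomes another. For this step the calculation gives a reaction energy of -59.3 kcal/mol in electronic energy and of -56.7 kcal/mol with zero-point energy: its correction is +2.6 kcal/mol. Every vibration keeps some energy even at absolute zero, its zero-point energy; no molecule is gained or lost here, so the correction reflects stiffer or softer vibrations, not more or fewer of them. Over all 14,077 computed steps in which one molecule becomes another, whatever their class, none larger than 26 non-hydrogen atoms, 0.0 kcal/mol is the median correction, and from -0.9 kcal/mol to +1.8 kcal/mol lie four in five; so a step of no known class is estimated by its electronic reaction energy unchanged, with 1.8 kcal/mol as the margin. The 43 steps counted for this class have their median correction at +3.0 kcal/mol, and four in five of the corrections lie between +2.7 kcal/mol and +3.3 kcal/mol; this step lies under that range. The finer rule puts the reaction energy with zero-point energy of a further step of the class at its electronic reaction energy plus 3.0 kcal/mol, margin 0.3 kcal/mol (how far that range reaches from its median); the margins told here describe the correction's spread, not the reaction energy's accuracy. Here the rule by the count of molecules leaves -59.3 kcal/mol as it stands, and the calculation gives -56.7 kcal/mol: a gap of 2.6 kcal/mol, outside that rule's margin of 1.8 kcal/mol. The class's rule, worked likewise: -59.3 kcal/mol plus 3.0 kcal/mol gives -56.3 kcal/mol, 0.4 kcal/mol from the computed -56.7 kcal/mol, outside the class's margin of 0.3 kcal/mol; of the two the class's rule lands nearer.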